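A: Start at the reactant end of the path, with the step as drawn: `C[N+:4](=[CH2:7])[CH-:5]/[CH:2]=[C:9](/c1ccc(Br)cc1)[CH3:1]>>C[N:4]([CH3:7])/[CH:5]=[CH:2]\[C:9](c1ccc(Br)cc1)=[CH2:1]`.

B: Read me the left side.

A: N4 carries a methyl group, a double bond to the methylene carbon C7 and a single bond to C5. N4 has the formal positive charge and C5 the formal negative one. C5 is joined to C2, and C2 has a double bond to C9. C9 bears a benzene ring with a bromine para to C9, and it also bears the methyl carbon C1. H1 is one of the three hydrogens on C1, while C7 has two hydrogens.

B: Now the right side.

A: The former H1 stands on C7, which now has three hydrogens. N4 therefore carries two methyl groups and C5, and the formal charges are gone. C5 and C2 share a double bond, C9 has a double bond to C1, and C1 has two hydrogens. The bromophenyl ring is drawn alike on both sides.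

B: Name the step.

A: The step drawn here, read from left to right, is a [1,6] shift of hydrogen from a methyl group, cis to the dipole on the far carbon of the vinyl group, to the methylene end of a vinyl azomethine ylide, giving an N-methyl-1-aminodiene.

B: Now the bonds.

A: H1-C7 forms and H1-C1 breaks. In the drawing, C1-C9 rises to a double bond, C2-C5 rises to a double bond, C9-C2 drops to a single bond, and N4-C7 drops to a single bond.

B: C1 and C7 are linked through C9, C2, C5 and N4. Take me along the path.

A: For the path, what follows is electronic energy at B3LYP-D3(BJ)/def2-SVP in the gas phase, with each barrier counted from the minimum at the reactant end of the path, wherever nothing else is named. By bond order is meant the Wiberg bond order in the IAO basis. The path runs in one stage.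

B: Look at the two bonds to H1.

A: For H1-C7 and H1-C1, at 25% of the stretch of the path in which the bonds change, the electronic energy at B3LYP-D3(BJ)/def2-SVP in the gas phase is 2.3 kcal/mol above the minimum at the reactant end of the path, with H1-C7 at 1.69 Å (bond order 0.19), H1-C1 at 1.17 Å (0.74).

B: Where does the transition state lie?

A: The transition state is reached at 40% of the stretch of the path in which the bonds change.

B: How high is the barrier?

A: The calculation finds a barrier of 3.2 kcal/mol above the minimum at the reactant end of the path, in electronic energy at B3LYP-D3(BJ)/def2-SVP in the gas phase. Beside it stands a barrier of 5.1 kcal/mol above the minimum at the reactant end of the path, in electronic energy at ωB97M-V/def2-TZVP//B3LYP-D3(BJ)/def2-SVP in the gas phase.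

B: Is that transition state early or late?

A: At the transition state the two forming and breaking bonds stand, on average, at 34% of their change in bond order; under 40% counts as early and over 60% as late, so it is early; the per cent of the stretch measures something else, the place on the way.

B: Now H1-C7 and H1-C1 once more, with the former H1 on C7.

A: At 95% of the stretch of the path in which the bonds change, the electronic energy at B3LYP-D3(BJ)/def2-SVP in the gas phase is 14.9 kcal/mol below the minimum at the reactant end of the path, with H1-C7 at 1.11 Å (bond order 0.88), H1-C1 at 1.94 Å (0.06). At 95% of that stretch the path is not yet at its end: the energy there lies 5.4 kcal/mol above the minimum at the product end of the path. The step has a reaction energy that comes to -20.3 kcal/mol between the minima at the two ends of the path, in electronic energy at B3LYP-D3(BJ)/def2-SVP in the gas phase.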